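Which bonds change in this step, `c1(F)c([nH]c(=O)n(c1)[C@H]1[C@@H:2]([O:6][C:7](=[O:3])C)[C@H:1](O)C(O1)=C)=O>>c1(=O)c(F)cn([C@H]2[CH:2]=[C:1](C(=C)O2)O)c([nH]1)=O.C[C:7]([OH:3])=[O:6]`, and how high is its barrier?

Let us begin with what the drawing tells you. C2 carries the acetate group through O6, and O6 is bonded to C7, whose carbonyl oxygen is O3. C1, the neighbour of C2, carries a hydroxyl group and H1. The other neighbour of C2 is the ring carbon that bears the ring oxygen and the fluorouracil nitrogen. The other neighbour of C1 is the ring carbon with the double bond to a methylene end. The ring itself has five atoms, one of them oxygen.

Read left to right, the step is a loss of acetic acid from an acetate.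

Now count the changes. O3-H1 forms, and C2-O6 and C1-H1 break. In the drawn products, C7-O3 becomes single, O6-C7 turns into a double bond, and C2-C1 rises to a double bond. C1 keeps its hydroxyl group in the product.

What would one expect from these structures alone? The forecaster reasoned that positive charge should build at C2 with the stretching of C2-O6. It expected the inductive withdrawal of the neighbouring carbon's substituents to disfavour that charge and raise the barrier. The hydroxyl group on C1 should work the other way, weakening C1-H1 and stabilising the new double bond. The forecaster judged that these effects would nearly cancel. It reasoned that poorly supported charge at C2 should put the proton well into transfer. It expected H1 to sit roughly between C1 and O3, with O3-H1 slightly shorter since oxygen should be the stronger final partner.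

Now take the structures one by one. The reactant has C2-O6 of length 1.43 Å at the reactant end of the path and C1-H1 measuring 1.09 Å at the path's start. The product acetic acid has O3-H1 at 0.97 Å in the path's last minimum. The saddle point between them has lengths of 1.23 Å for O3-H1 and 1.85 Å for C2-O6 and 1.38 Å for C1-H1 in the transition structure.

The guess of 1.27 Å for O3-H1 proved 0.04 Å too long.

The forecast of 1.33 Å for C1-H1 lay 0.05 Å too short.

Now for the bonding: bond orders are Wiberg values, from GFN2-xTB. Around H1, the computation gives an O3-H1 bond order of 0.42 in the transition state and a C1-H1 bond order of 0.38. At C2, the same structure shows a C2-O6 bond order of 0.45 and a C2-C1 bond order of 1.26. Within the acetate group, it shows a C7-O3 bond order of 1.43 and an O6-C7 bond order of 1.43.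

That brings us to the energy. Counting starts at the path's first minimum, in gas-phase electronic energy. The energies and geometries were computed with OrbMol v2 (a neural network potential). The potential stands in for ωB97M-V/def2-TZVPD. A small network taught on like steps at the potential's target DFT level adjusted the electronic energies and left the geometries unchanged. The climb comes out as a barrier of 48.6 kcal/mol. A single initial conformer underlies the barrier.

The blind forecast of 48.0 kcal/mol for the barrier came out 0.6 kcal/mol too low.

For the whole step, the calculation finds an energy of reaction of -1.5 kcal/mol, between the minima at either end, with the products together as one complex. Electronic energies include no zero-point energy, and a hydrogen moves in this step.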